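I start with what the forecaster could see. It had the two drawn sides of the step, `CC(=O)[N:3](N)[CH2:9][OH:1]>>[H]/[C-:9]=[N+:3](\N)C(C)=O.[OH2:1]`, and the list of bonds that change. It knew the level and the medium. It saw no energy, no length and no bond order from the calculation.

Let me read the structures myself. The reactant is `CC(=O)[N:3](N)[CH2:9][OH:1]`. N3 bears an acetyl group, an amino group and the carbon C9. C9 bears two hydrogens and the hydroxyl oxygen O1. H9 is one of those hydrogens. On the product side stand water, `[OH2:1]`, and the fragment `[H]/[C-:9]=[N+:3](\N)C(C)=O`. In that fragment C9 is drawn with a negative formal charge and N3 with a positive one. Three bonds are made or broken. O1-H9 forms. C9-H9 breaks. C9-O1 breaks. The drawn bond C9-N3 rises to a double bond. The reacting atoms C9, O1 and H9 close a ring of three atoms at the transition state.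

Now the forecast. The forecaster reasoned that hydrogen and oxygen leave from the same carbon, so the hydrogen would be squeezed into a tight three-membered arrangement. It reasoned that such a constrained transfer should carry a large intrinsic cost. The forecaster judged the step to be strongly endothermic, since a neutral molecule would fragment into water and a charge-separated partner. It expected the transition state to lie close to the product for that reason. On the lengths, it expected a well stretched carbon-oxygen bond and a substantially elongated bond from carbon to hydrogen. For the barrier, the forecaster argued that the nitrogen lone pair would assist the carbon throughout, so the cost should stay somewhat below the bond energies involved.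

Now the calculation. I take the geometry before anything else. At the start the calculation gives C9-H9 measuring 1.10 Å at the reactant end of the path and C9-O1 measuring 1.40 Å. The saddle point shows 1.30 Å for O1-H9 and 1.22 Å for C9-H9 and 2.13 Å for C9-O1 at the transition state. It carries a single imaginary frequency of 1183i cm-1. What moves in that mode? O1-H9 makes up 74% of the stretching of the three forming and breaking bonds in the imaginary mode, and C9-H9 makes up 25% of the stretching of the three forming and breaking bonds in the imaginary mode. As for the third bond, C9-O1 makes up 1% of the stretching of the three forming and breaking bonds in the imaginary mode.

Next I ask how far the bonds have changed. A word on terms: by bond order is meant the Wiberg bond order in the IAO basis, by charge the IAO charge, at B3LYP-D3(BJ)/def2-SVP. The calculation gives a bond order of 0.61 for C9-H9 at the transition state and a bond order of 0.50 for C9-O1. The new bond to oxygen has a bond order of 0.31 for O1-H9. The bond to nitrogen has a bond order of 1.39 for C9-N3. In terms of progress, C9-O1 stands at 53% of its change in bond order. For the two bonds to hydrogen, C9-H9 and O1-H9 are about equally far along at the transition state. Over all three, on average the three forming and breaking bonds stand at 45% of their change in bond order at the transition state. The calculation also gives a synchronicity of 0.90 at the transition state, and the path has a single stage.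

The charges come next. On carbon the calculation gives a charge of 0.07 e on C9 at the reactant end of the path and then a charge of -0.16 e on C9 at the transition state. On oxygen it gives a charge of -0.54 e on O1 at the reactant end of the path and then a charge of -0.70 e on O1 at the transition state.

Now I need energies. The convention: energies are given in electronic energy at ωB97M-V/def2-TZVP//B3LYP-D3(BJ)/def2-SVP in the gas phase, unless something else is named, and a barrier is counted from the minimum at the reactant end of the path. The climb to the saddle point comes out in the calculation as a barrier of 71.3 kcal/mol in electronic energy above the minimum at the reactant end of the path at ωB97M-V/def2-TZVP//B3LYP-D3(BJ)/def2-SVP in the gas phase. Across the whole step the calculation gives a reaction energy of 50.5 kcal/mol in electronic energy between the minima at the two ends of the path at ωB97M-V/def2-TZVP//B3LYP-D3(BJ)/def2-SVP in the gas phase.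

Now the guesses, one at a time. On the height: the blind forecast of 68.0 kcal/mol for the barrier in electronic energy above the minimum at the reactant end of the path at ωB97M-V/def2-TZVP//B3LYP-D3(BJ)/def2-SVP in the gas phase came out 3.3 kcal/mol too low. On the bond from carbon to hydrogen: the blind forecast of 1.38 Å for C9-H9 at the transition state came out 0.16 Å too long. On the bond from carbon to oxygen: the forecast of 1.98 Å for C9-O1 came out 0.15 Å too short, which counts as a hit. On the place of the saddle point along the path: the blind forecast that the transition state would be late does not hold: this is a central transition state.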